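Which bonds have to be made and broken in `[CH:7]#[N+:6][O-:8].CCN(C)[C:4]#[N:9]>>CCN(C)[c:4]1[o:8][n:6][cH:7][n:9]1`?

As drawn, from left to right, this step is a 1,3-dipolar cycloaddition of a nitrile oxide to a cyano group.

Two bonds form, C7-N9 and O8-C4. C7-N6 is drawn triple in the reactant and double in the product, and N9-C4 likewise.

What are the two molecules? One is the parent nitrile oxide: C7 carries one hydrogen, N6 a formal positive charge, O8 a formal negative charge. The other has its cyano group on an amine nitrogen that bears one methyl and one ethyl group, and C4 is the carbon bonded to that nitrogen.

What does the product look like? It carries no formal charges and holds a five-membered ring, running C4, O8, N6, C7, N9 and back to C4.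

Every structure stays as optimised in the gas phase; a solvent model changes the energy alone; a barrier is counted from the separated molecules; one level serves throughout, B3LYP-D3(BJ)/def2-SVP, and the energies are electronic.

The barrier of this step is 9.5 kcal/mol in the gas phase, 14.6 kcal/mol in a conductor-like polarizable continuum model of acetonitrile, and the shift is +5.1 kcal/mol.

With 66 steps of this class counted, the median shift of the barrier is +3.7 kcal/mol; eight of ten lie between +2.7 kcal/mol and +5.1 kcal/mol; this step belongs to those counted and lies at the upper edge of that span.

Where a further step of this class comes in, the class's rule gives that step's barrier in the conductor-like model of acetonitrile as the one in the gas phase plus 3.7 kcal/mol, the margin being 1.4 kcal/mol (so far does the span reach from its median); no error of a continuum model is in that margin, only the spread of the shift.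

Carried out on this step, the rule gives 9.5 kcal/mol plus 3.7 kcal/mol, that is 13.2 kcal/mol, beside 14.6 kcal/mol computed in the conductor-like model of acetonitrile; the gap, 1.4 kcal/mol, lies inside the margin; without the 3.7 kcal/mol of the rule the gap is 5.1 kcal/mol.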